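`CO/[C:2]([C:8](=[OH+])[CH:9]=[CH2:1])=[CH:4]\C(C)(C)C`

Which bonds have to be made and broken, and between which atoms? Keep your eye on C1, C2, C4, C8 and C9 as you read the reaction: `CO/[C:2]([C:8](=[OH+])[CH:9]=[CH2:1])=[CH:4]\C(C)(C)C>>CO[C:2]1=[C:8](O)[CH+:9][CH2:1][C@@H:4]1C(C)(C)C`. The step drawn here, read from left to right, is a Nazarov cyclisation.

Start on the left. What is this molecule? You have an open chain with one positive charge, and as drawn that charge stands on the oxygen of a protonated carbonyl group at C8. C8 is the hinge of the chain, and it carries two arms. One arm is a vinyl group: C9 bears one hydrogen and is double-bonded to C1, the methylene end. The other arm begins at C2, which bears a methoxy group and is double-bonded to C4, and C4 bears one hydrogen and a tert-butyl group. What are the two ends of the chain? They are C1 and C4, and those are the atoms that meet. C1-C4 forms, the one new bond of the step. No bond is lost: C1-C9 drops to a single bond, and C2-C4 drops to a single bond.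

Now look to the right. What is new there? A five-membered carbon ring, with the methoxy group on C2, a hydroxyl group on C8 and a double bond between those two ring atoms. C9 now bears the formal positive charge, C1 is a ring methylene, and C4 is a stereocentre with its tert-butyl group and one hydrogen.

On geometries from B3LYP-D3(BJ)/def2-SVP throughout: electronic energies in the gas phase, with barriers from the reactant at its lowest located minimum. This step's barrier reads 14.4 kcal/mol at B3LYP-D3(BJ)/def2-SVP and 15.4 kcal/mol at ωB97M-V/def2-TZVP, a move by +1.0 kcal/mol. In its class, 133 steps computed alike, the same change comes to -1.3 kcal/mol in the median and to between -3.5 kcal/mol and +0.5 kcal/mol in eight of ten: this step lies over the upper end of that span. In eight of ten or more of these steps the class's median, added to the barrier at B3LYP-D3(BJ)/def2-SVP, gave the barrier at ωB97M-V/def2-TZVP to within 2.2 kcal/mol: on a next step of the class computed alike allow for that much. For this step the sum is 13.1 kcal/mol and the barrier at ωB97M-V/def2-TZVP 15.4 kcal/mol: 2.3 kcal/mol apart, outside the allowance; with nothing added the two barriers lie 1.0 kcal/mol apart; this step is itself among the 133 steps counted.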